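What does the drawing alone guarantee? In `C/[N+:4]([CH2-:3])=[CH:1]\c1ccc(F)cc1` the carbon C1 carries a fluorophenyl ring and one hydrogen, C3 is a bare methylene end, and N4 between them bears a methyl group. In `Br[C:7]#[CH:8]` the two alkyne carbons differ as well: C7 carries the bromine and C8 a hydrogen. Both molecules are lopsided, so a fork opens. Each end of the one must find an end of the other, and two pairings exist.

One pairing joins C1 to C7 and C3 to C8: `C/[N+:4]([CH2-:3])=[CH:1]\c1ccc(F)cc1.Br[C:7]#[CH:8]>>C[N:4]1[CH2:3][CH:8]=[C:7](Br)[C@H:1]1c1ccc(F)cc1`. The new bonds are C1-C7 and C3-C8, and the product `C[N:4]1[CH2:3][CH:8]=[C:7](Br)[C@H:1]1c1ccc(F)cc1` has the carbon bearing the aryl ring next to the carbon bearing the bromine. This is the path named substituted carbon at substituted carbon. The other pairing joins C1 to C8 and C3 to C7: `C/[N+:4]([CH2-:3])=[CH:1]\c1ccc(F)cc1.Br[C:7]#[CH:8]>>C[N:4]1[CH2:3][C:7](Br)=[CH:8][C@@H:1]1c1ccc(F)cc1`. Its new bonds are C1-C8 and C3-C7, and in `C[N:4]1[CH2:3][C:7](Br)=[CH:8][C@@H:1]1c1ccc(F)cc1` the bromine carbon stands next to the methylene C3. This is the path named substituted carbon at unsubstituted carbon. Each product is a ring of five atoms, and on both paths C1-N4 drops to a single bond and C7-C8 drops from a triple to a double bond.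

The drawing says nothing about barriers. Which ends should meet? The forecaster reasoned that the filled orbital of the dipole and the empty orbital of the alkyne would decide the matter. It reasoned that the aryl ring would shift the largest coefficient of the filled orbital away from C1 and onto C3. It reasoned that bromine would act as a weak lone-pair donor and place the largest coefficient of the empty orbital on C8, which is probably mistaken, since such donation tends to shift the empty orbital towards C7. The forecaster judged that C3 should pair with C8 and C1 with C7. The forecaster expected that the substituted carbon at substituted carbon path would have the lower barrier.

Unless something else is named, an energy here is an electronic energy at ωB97M-V/def2-TZVP on geometries from B3LYP-D3(BJ)/def2-SVP in the gas phase, and a barrier is counted from the separated molecules. On the two barriers, the blind forecast that the substituted carbon at substituted carbon path would have the lower barrier does not hold: the barrier in electronic energy above the separated molecules at ωB97M-V/def2-TZVP//B3LYP-D3(BJ)/def2-SVP in the gas phase on the substituted carbon at unsubstituted carbon path, -2.2 kcal/mol, and that on the substituted carbon at substituted carbon path, -2.5 kcal/mol, are about the same.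

How much weight can that difference bear? The barrier in electronic energy above the separated molecules at ωB97M-V/def2-TZVP//B3LYP-D3(BJ)/def2-SVP in the gas phase of the substituted carbon at substituted carbon path and that of the substituted carbon at unsubstituted carbon path lie 0.3 kcal/mol apart, which counts as about the same. The substituted carbon at substituted carbon path and the substituted carbon at unsubstituted carbon path lie too close to name a winner.

What do the two saddle points look like, and does anything in them tell them apart? To speak of bond progress and charge, one convention is needed: bond orders are Wiberg bond orders in the IAO basis and charges are IAO charges, at B3LYP-D3(BJ)/def2-SVP. How far has the reaction come when it reaches the top? The transition state is early in both paths. Does one new bond run ahead of its partner on either path? For the two new bonds, at the transition state of the substituted carbon at substituted carbon path, C3-C8 and C1-C7 are about equally far along, and at the transition state of the substituted carbon at unsubstituted carbon path, C3-C7 and C1-C8 are about equally far along. What of the broader measures, the share of bond change and the charges on the two ends of the dipole? The two paths are about the same in the mean share of their change in bond order that the two forming bonds have made, the charge on C1, the charge on C3 and the synchronicity, all at the transition state.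

That leaves the alkyne carbons, where the bromine and the hydrogen sit. Which charges do they carry at each saddle point? One path shows a charge of -0.21 e on C7 at the transition state of the substituted carbon at substituted carbon path and a charge of -0.25 e on C8. The other shows a charge of -0.20 e on C7 at the transition state of the substituted carbon at unsubstituted carbon path and a charge of -0.25 e on C8.

Do the products separate the paths any better? Across the whole step, the reaction energy in electronic energy between the separate, relaxed molecules of the two sides at ωB97M-V/def2-TZVP//B3LYP-D3(BJ)/def2-SVP in the gas phase on the substituted carbon at unsubstituted carbon path, -96.7 kcal/mol, and that on the substituted carbon at substituted carbon path, -97.1 kcal/mol, are about the same.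

A sceptic's last question concerns the method itself: does the comparison alter with the method that supplied the geometries? The barrier in electronic energy above the separated molecules at B3LYP-D3(BJ)/def2-SVP in the gas phase on the substituted carbon at unsubstituted carbon path, -3.7 kcal/mol, and that on the substituted carbon at substituted carbon path, -4.2 kcal/mol, are about the same.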